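`N#Cc1ccc([N+:7](=[CH2:10])[CH-:5]/[CH:9]=[CH:8]\[CH3:2])cc1`

The bonds to be made and broken are H2-C10 and H2-C2, both read from the reaction as drawn: `N#Cc1ccc([N+:7](=[CH2:10])[CH-:5]/[CH:9]=[CH:8]\[CH3:2])cc1>>N#Cc1ccc([N:7]([CH3:10])/[CH:5]=[CH:9]\[CH:8]=[CH2:2])cc1`. The step drawn here, read from left to right, is a [1,6] shift of hydrogen from a methyl group, cis to the dipole on the far carbon of the vinyl group, to the methylene end of a vinyl azomethine ylide, giving an N-methyl-1-aminodiene. The reactant is an ylide in which N7 carries a formal positive charge and C5 a formal negative charge. Three groups stand on N7: the para-cyanophenyl ring, the methylene carbon C10, joined to N7 by a double bond, and C5, which bears one hydrogen. From C5 the chain runs to C9 and then to C8, with a cis double bond between C9 and C8. C8 carries the methyl carbon C2, and H2 is one of the three hydrogens on C2. Between C2 and C10 the drawn path passes through C8, C9, C5 and N7. The product bears no formal charges. In it C10 is a methyl carbon on N7, as N7-C10 drops to a single bond. C9-C5 rises to a double bond, drawn cis, C8-C9 drops to a single bond, and C2-C8 rises to a double bond, with C2 as a terminal methylene carbon. The two barriers are taken from the reactant at its lowest located minimum; one level serves throughout, B3LYP-D3(BJ)/def2-SVP in the gas phase, for geometries and harmonic frequencies too; in this class one molecule passes through the saddle point. The zero-point energy is the vibrational energy left at absolute zero; the saddle point's share less the starting point's is added to the electronic barrier. The electronic barrier of this step, 4.8 kcal/mol, becomes 3.6 kcal/mol with zero-point energy: the correction amounts to -1.2 kcal/mol. 127 of this class's steps give a median correction of -1.6 kcal/mol; their middle four fifths span -2.1 kcal/mol to -1.2 kcal/mol; the step told here lies at the upper end of that range. Once 1.6 kcal/mol was taken off, the electronic barrier came within the margin, 0.5 kcal/mol, of the barrier with zero-point energy in at least four of five counted steps; estimate a further step likewise. On this step the rule predicts 3.2 kcal/mol, the calculation finds 3.6 kcal/mol, 0.4 kcal/mol away, inside the margin.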